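`CC[N+:1](=[CH2:2])[O-:4].C[C:8]#[CH:6]`

What does swapping the ethyl group on N1 for a (methoxycarbonyl)methyl group do to the barrier of this cycloaddition?

Let us take it patiently, starting with what the drawings tell us. The ethyl member runs as `CC[N+:1](=[CH2:2])[O-:4].C[C:8]#[CH:6]>>CC[N:1]1[CH2:2][C:8](C)=[CH:6][O:4]1`. The other member starts from `[CH2:2]=[N+:1]([O-:4])CC(=O)OC` and the same propyne. In both, C2-C8 forms and O4-C6 forms, and the new ring holds N1, C2, C8, C6 and O4. C2 is a methylene end, C8 carries the methyl group of propyne, and C6 carries a hydrogen. C2-N1 drops to a single bond, and C8-C6 drops to a double bond.

Now look at where the change sits. The varied group stands on N1, an atom that forms no new bond. N1 lies between C2 and O4, the two atoms of the nitrone that do form one. In the ethyl member, N1 carries a plain two-carbon chain. In the other member, N1 carries a methylene, and that methylene carries an ester group.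

Before any number, the forecaster reasoned from the drawings alone. The forecaster reasoned that propyne would be a poor acceptor and an ordinary donor. It reasoned, mistakenly, that the barrier would then depend on how high the occupied orbital of the dipole lay; with such a partner, frontier-orbital theory points instead to the dipole's empty orbital. To the forecaster, an ethyl group on N1 would be a mild donor that would leave the dipole as nucleophilic as it could be. The ester group was expected to withdraw electron density through the methylene and to lower that occupied orbital. The forecaster thought the dipole would then be a weaker nucleophile toward the alkyne. The forecaster concluded that the ethyl member would have the lower barrier and that the other member would lie above it by a definite gap.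

Now the energies. Barriers are counted from the separated molecules; unless something else is named they are given in electronic energy, in the gas phase, at ωB97M-V/def2-TZVP//B3LYP-D3(BJ)/def2-SVP. The blind forecast that the ethyl member would have the lower barrier does not hold: the barrier in electronic energy above the separated molecules at ωB97M-V/def2-TZVP//B3LYP-D3(BJ)/def2-SVP in the gas phase for the (methoxycarbonyl)methyl member, 13.3 kcal/mol, is lower than that for the ethyl member, 16.7 kcal/mol. On the size of the gap, the blind forecast of 1.2 kcal/mol for the gap by which the ethyl member would lie below the other, both barriers taken in electronic energy above the separated molecules at ωB97M-V/def2-TZVP//B3LYP-D3(BJ)/def2-SVP in the gas phase, came out 4.6 kcal/mol too large. Set side by side, the barrier in electronic energy above the separated molecules at ωB97M-V/def2-TZVP//B3LYP-D3(BJ)/def2-SVP in the gas phase of the (methoxycarbonyl)methyl member lies 3.4 kcal/mol below that of the ethyl member.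

Next, the transition states, taken one bond at a time. By bond order is meant the Wiberg bond order in the IAO basis, by charge the IAO charge, at B3LYP-D3(BJ)/def2-SVP. C2 and O4 are both bound to N1, the atom that carries the change. The bonds to ask about are C2-C8 and O4-C6, along with the charges on the four atoms they join. The two members are about the same in the share of its change in bond order that C2-C8 has made, the share of its change in bond order that O4-C6 has made, the charge on C2, the charge on O4, the charge on C8 and the charge on C6, all at the transition state. Within the ester-bearing member, at the transition state of the (methoxycarbonyl)methyl member, C2-C8 and O4-C6 are about equally far along. As for the position along the path, the transition state is early in both members.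

Then there is the place where the step ends. For the two ring products, the reaction energy in electronic energy between the separate, relaxed molecules of the two sides at ωB97M-V/def2-TZVP//B3LYP-D3(BJ)/def2-SVP in the gas phase for the (methoxycarbonyl)methyl member, -51.3 kcal/mol, is lower than that for the ethyl member, -48.0 kcal/mol.

The level that produced the geometries has its own pair of barriers. The barrier in electronic energy above the separated molecules at B3LYP-D3(BJ)/def2-SVP in the gas phase for the ethyl member, 12.0 kcal/mol, is higher than that for the (methoxycarbonyl)methyl member, 7.6 kcal/mol.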